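How do I read this step from its drawing, atom by atom, and where does each group end up?

Start with the groups on the reacting atoms, in the reaction as drawn: `O=c1o[cH:9][cH:7][cH:6][c:1]1C(F)(F)F.CC(=O)[C:5]#[CH:2]>>CC(=O)[C:5]1=[CH:2][C@H:9]2OC(=O)[C@:1]1(C(F)(F)F)[CH:6]=[CH:7]2`. As drawn, from left to right, this step is a Diels-Alder reaction of a 2-pyrone with an alkyne.

The pyrone is `O=c1o[cH:9][cH:7][cH:6][c:1]1C(F)(F)F`. Its ring has six atoms. C1 carries the trifluoromethyl group, and its ring neighbours are the carbonyl carbon and C6. C9 carries one hydrogen, and its ring neighbours are the ring oxygen and C7. C6 and C7 stand between these two reacting carbons, each with one hydrogen of its own.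

The alkyne is `CC(=O)[C:5]#[CH:2]`. C5 carries the acetyl group, and C2 is the terminal carbon, with one hydrogen.

On the other side stands the product `CC(=O)[C:5]1=[CH:2][C@@H:9]2[CH:7]=[CH:6][C@@:1]1(C(F)(F)F)C(=O)O2`, with two new bonds. C1-C5 forms, joining the carbon with the trifluoromethyl group to the carbon with the acetyl group. C9-C2 forms, joining the carbon on the ring oxygen to the terminal alkyne carbon. No bond is gone from the drawing; three bonds of the pyrone ring and one of the alkyne change their order instead. C1-C6 drops to a single bond, C7-C9 drops to a single bond, and C6-C7 rises to a double bond. C5-C2, a triple bond in the alkyne, is a double bond in the product.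

The product is a bicycle with C1 and C9 as bridgeheads. Three bridges of two atoms each join them: C5-C2, C6-C7, and the carbonyl carbon with the ring oxygen.

All energies are electronic energies in the gas phase; one set of geometries, optimised at B3LYP-D3(BJ)/def2-SVP, serves both levels; each reaction energy is taken between the separate, relaxed molecules of the two sides. This step's reaction energy is -36.4 kcal/mol at B3LYP-D3(BJ)/def2-SVP and -27.6 kcal/mol at B3LYP-D3(BJ)/def2-TZVP, a shift of +8.8 kcal/mol. For this class (389 counted steps), the median shift is +7.0 kcal/mol and eight of ten fall between +6.3 kcal/mol and +8.0 kcal/mol; this step, one of those counted, lies over that span. Given a further step of the class, add 7.0 kcal/mol to the value at B3LYP-D3(BJ)/def2-SVP, and the result estimates its reaction energy at B3LYP-D3(BJ)/def2-TZVP, usually to within 1.0 kcal/mol (how far the span above reaches from its median); the margin is on the shift between the two levels alone, not on how accurate either level is. Worked on this step, -36.4 kcal/mol plus 7.0 kcal/mol makes -29.4 kcal/mol; the value computed at B3LYP-D3(BJ)/def2-TZVP is -27.6 kcal/mol, 1.8 kcal/mol away, outside the margin.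

How often such an estimate holds was counted on some computed cases of the class; for further cases it may hold less often.

With the geometries unchanged, a better level, ωB97M-V/def2-TZVP, gives this step a reaction energy of -37.8 kcal/mol.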